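Which bonds have to be made and broken in `C/[CH:8]=[CH:10]/CO.FC(F)(F)[C:9](=[O:4])[O:5][OH:6]>>C[C@@H:8]1[C@@H:10](CO)[O:6]1.FC(F)(F)[C:9]([OH:4])=[O:5]`? Reading the labels, C8-O6, C10-O6 and H6-O4 form, while O6-H6 and O6-O5 break. In the drawing, C8-C10 drops to a single bond, O5-C9 rises to a double bond and C9-O4 drops to a single bond. On the product side O6 is bonded to both C8 and C10, closing a three-membered ring, and the former H6 sits on O4.

The step drawn here, read from left to right, is an epoxidation of an alkene by a peracid (the Prilezhaev reaction).

Before trusting any barrier for this step, a sceptic wants to know where its structures come from. The saddle point and the minima on both sides were optimised at B3LYP-D3(BJ)/def2-SVP, and every other level here is a single point on those geometries. Three questions are open. How high is the saddle point? What difference does the starting point of the count make? How far does the number differ from level to level?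

Barriers are counted from the separated molecules; unless something else is named they are given in electronic energy, in the gas phase, at B3LYP-D3(BJ)/def2-SVP. For the height, the calculation arrives at a barrier in electronic energy above the separated molecules at B3LYP-D3(BJ)/def2-SVP in the gas phase that comes to 1.5 kcal/mol. What is the balance of the whole step at the geometry's own level? It comes out as a -56.1 kcal/mol reaction energy in electronic energy between the separate, relaxed molecules of the two sides at B3LYP-D3(BJ)/def2-SVP in the gas phase.

Now the second question, which concerns the complex of the two partners. That start gives the step a barrier in electronic energy above the complex of the two partners at B3LYP-D3(BJ)/def2-SVP in the gas phase that comes to 11.4 kcal/mol. Counted from the complex of the two partners the barrier in electronic energy at B3LYP-D3(BJ)/def2-SVP in the gas phase is 9.9 kcal/mol higher than counted from the separated molecules. One caution: in a basis of this size each partner borrows the other's basis functions once the two are close, which lowers the complex and the transition state by a few kcal/mol against the separated molecules (basis-set superposition).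

The third question needs the other levels, taken one at a time. What does B3LYP-D3(BJ)/def2-TZVP give for this saddle point? Here the computed step has a barrier in electronic energy above the separated molecules at B3LYP-D3(BJ)/def2-TZVP//B3LYP-D3(BJ)/def2-SVP in the gas phase that comes to 3.4 kcal/mol. Going from B3LYP-D3(BJ)/def2-SVP to B3LYP-D3(BJ)/def2-TZVP//B3LYP-D3(BJ)/def2-SVP, in electronic energy in the gas phase, raises the barrier, counted from the separated molecules, by 2.0 kcal/mol. And the balance of the step? It stands at a -52.6 kcal/mol reaction energy in electronic energy between the separate, relaxed molecules of the two sides at B3LYP-D3(BJ)/def2-TZVP//B3LYP-D3(BJ)/def2-SVP in the gas phase.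

One level remains to be checked, PBE0-D3(BJ)/def2-TZVP, on the very same structures. What does it say of the saddle point? The answer is a barrier in electronic energy above the separated molecules at PBE0-D3(BJ)/def2-TZVP//B3LYP-D3(BJ)/def2-SVP in the gas phase that comes to 7.4 kcal/mol. Going from B3LYP-D3(BJ)/def2-SVP to PBE0-D3(BJ)/def2-TZVP//B3LYP-D3(BJ)/def2-SVP, in electronic energy in the gas phase, raises the barrier, counted from the separated molecules, by 5.9 kcal/mol. What is left to ask is the balance of the step, and for that the calculation has a -57.8 kcal/mol reaction energy in electronic energy between the separate, relaxed molecules of the two sides at PBE0-D3(BJ)/def2-TZVP//B3LYP-D3(BJ)/def2-SVP in the gas phase.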